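`C[Se@@:8](=[O:5])[CH2:4][CH2:3]c1ccoc1`

Which quantity changes from member to member along with the barrier in this series of six reactants?

The position that varies is the group on C3, and six groups are tried there: 3-furyl, isobutyl, 2-fluorophenyl, 4-(methoxycarbonyl)phenyl, pentafluoroethyl and 4-cyanophenyl. Everything else stays the same. Se8 carries a methyl group and O5, and it is bonded to the methylene carbon C4, which is bonded to C3.

Take the 3-furyl member, drawn as `C[Se@@:8](=[O:5])[CH2:4][CH2:3]c1ccoc1>>C[Se:8][OH:5].c1cc([CH:3]=[CH2:4])co1`. H3 moves from C3 to O5. H3-O5 forms, H3-C3 breaks, C4-Se8 breaks, Se8-O5 drops to a single bond, and C3-C4 rises to a double bond. One product is `C[Se:8][OH:5]`, holding Se8, O5 and H3. The other is `[CH2:4]=[CH:3]c1ccoc1`, with the new double bond and the group still on C3. All six members change these same bonds. In the 2-fluorophenyl and pentafluoroethyl members, the reacting atoms at the transition state form a ring of five atoms.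

The varied group is bonded directly to C3, the carbon that gives up H3, and it has no bond to C4, Se8 or O5. The drawn structures sort the members by the atom that joins the group to C3. In four members it is a ring carbon. The 3-furyl group is a ring of five atoms with one oxygen. The other three are phenyl rings: the fluorine of `C[Se@:8](=[O:5])[CH2:4][CH2:3]c1ccccc1F` stands on the ring carbon next to the point of attachment, while the ester group of `COC(=O)c1ccc([CH2:3][CH2:4][Se@:8](C)=[O:5])cc1` and the cyano group of `C[Se@@:8](=[O:5])[CH2:4][CH2:3]c1ccc(C#N)cc1` stand in the para position. In the other two members an open chain is attached. In `CC(C)C[CH2:3][CH2:4][Se@@:8](C)=[O:5]` the carbon on C3 bears two hydrogens, and in `C[Se@@](=O)CCC(F)(F)C(F)(F)F` it bears two fluorines.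

How high is the climb in each member? Barriers are counted from the reactant at its lowest located minimum; unless something else is named they are given in electronic energy, in the gas phase, at ωB97M-V/def2-TZVP//B3LYP-D3(BJ)/def2-SVP. The highest barriers in electronic energy above the reactant at its lowest located minimum at ωB97M-V/def2-TZVP//B3LYP-D3(BJ)/def2-SVP in the gas phase in the series are about the same: 26.4 kcal/mol for the isobutyl member and 26.3 kcal/mol for the 3-furyl member. The calculation gives a barrier for the 2-fluorophenyl member of 25.0 kcal/mol in electronic energy above the reactant at its lowest located minimum at ωB97M-V/def2-TZVP//B3LYP-D3(BJ)/def2-SVP in the gas phase. Two further members stand side by side: the barrier in electronic energy above the reactant at its lowest located minimum at ωB97M-V/def2-TZVP//B3LYP-D3(BJ)/def2-SVP in the gas phase for the 4-(methoxycarbonyl)phenyl member, 24.0 kcal/mol, and that for the pentafluoroethyl member, 24.3 kcal/mol, are about the same. The remaining group has a barrier for the 4-cyanophenyl member of 23.6 kcal/mol in electronic energy above the reactant at its lowest located minimum at ωB97M-V/def2-TZVP//B3LYP-D3(BJ)/def2-SVP in the gas phase. The series covers a range of 2.8 kcal/mol between the lowest and the highest value of the barrier in electronic energy above the reactant at its lowest located minimum at ωB97M-V/def2-TZVP//B3LYP-D3(BJ)/def2-SVP in the gas phase in the series.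

The search now turns to the transition states. Bond orders are Wiberg bond orders in the IAO basis and charges are IAO charges, at B3LYP-D3(BJ)/def2-SVP. Se8 is the atom that parts from C4, and the next quantity is its charge. In rising order of the charge on Se8 at the transition state: the isobutyl member, 0.70 e; the 3-furyl member, 0.75 e; the 4-(methoxycarbonyl)phenyl member, 0.78 e, and the pentafluoroethyl member, 0.78 e, and the 2-fluorophenyl member, 0.79 e, and the 4-cyanophenyl member, 0.80 e, about the same. Does the charge on Se8 go along with the barrier?

Among the six members, in every pair that differs in both, the lower barrier in electronic energy above the reactant at its lowest located minimum at ωB97M-V/def2-TZVP//B3LYP-D3(BJ)/def2-SVP in the gas phase goes with the more positive charge on Se8 at the transition state; in one further pair the barrier differs though that charge does not.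

Now the bond that breaks at selenium, C4-Se8, in the same six structures. The optimised structures have C4-Se8 at 2.50 Å at the transition state of the isobutyl member, C4-Se8 at 2.40 Å at the transition state of the 3-furyl member and C4-Se8 at 2.38 Å at the transition state of the pentafluoroethyl member. The other three members have C4-Se8 at 2.36 Å at the transition state of the 2-fluorophenyl member, C4-Se8 at 2.35 Å at the transition state of the 4-(methoxycarbonyl)phenyl member and C4-Se8 at 2.34 Å at the transition state of the 4-cyanophenyl member. Does the C4-Se8 distance at the transition state go along with the barrier?

Among the six members, in every pair that differs in both, the lower barrier in electronic energy above the reactant at its lowest located minimum at ωB97M-V/def2-TZVP//B3LYP-D3(BJ)/def2-SVP in the gas phase goes with the shorter C4-Se8 distance at the transition state; in two further pairs the barrier differs though that distance does not.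

Then there is H3, on its way from C3 to O5. In rising order of the length of H3-O5 at the transition state: the pentafluoroethyl member, 1.23 Å; the 2-fluorophenyl member, 1.27 Å, and the 4-(methoxycarbonyl)phenyl member, 1.28 Å, and the 4-cyanophenyl member, 1.28 Å, and the 3-furyl member, 1.30 Å, and the isobutyl member, 1.30 Å, about the same. Where does the transition state stand on the path? The transition state is central in all six members. For the two open-chain members, the bonds at C3 and at Se8 can be set side by side: H3-C3 and C4-Se8 are about equally far along at the transition state of the isobutyl member, and at the transition state of the pentafluoroethyl member, H3-C3 is further along than C4-Se8. Within the transfer of H3 itself, H3-C3 and H3-O5 are about equally far along at the transition state of the pentafluoroethyl member.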